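Student: Which bonds have to change in `C[S:8][O:4][C@@H:2](c1ccc(Cl)cc1)[C:5]#[CH:6]>>C[S@:8]([CH:6]=[C:5]=[CH:2]c1ccc(Cl)cc1)=[O:4]`, and what is the molecule on each side?

Tutor: The bond to make is C6-S8, and the bond to break is C2-O4. The step drawn here, read from left to right, is a [2,3]-sigmatropic rearrangement of a propargylic sulfenate to an allenyl sulfoxide. Take the left side. S8 has two single bonds, one to a methyl group and one to O4. O4 is attached to C2, which also bears one hydrogen and a para-chlorophenyl ring and is drawn as a stereocentre. C2 is joined to C5, and a triple bond ties C5 to C6, the terminal alkyne carbon with its hydrogen. Now take the right side. S8 has three partners, the methyl group, O4 and C6, and the stereocentre mark stands on S8. The S8-O4 bond rises to a double bond. The C5-C2 bond rises to a double bond as well. The C6-C5 bond drops from a triple to a double bond. C6, C5 and C2 make up the allene, with C5 at its centre, C6 carrying the sulfinyl sulfur and C2 carrying the aryl ring. At the transition state, the reacting atoms form a ring of five atoms: C2, C5, C6, S8 and O4.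

Both levels are run on one set of geometries, from B3LYP-D3(BJ)/def2-SVP; by reaction energy is meant the difference between the reactant and the product, each at its lowest located minimum; the energies are electronic, in the gas phase. This step's reaction energy reads 1.5 kcal/mol at B3LYP-D3(BJ)/def2-SVP and -10.8 kcal/mol at B3LYP-D3(BJ)/def2-TZVP: a shift of -12.3 kcal/mol; so the reaction energy changes sign with the level. Within the class, over 138 counted steps, the shift has a median of -11.8 kcal/mol, eight of ten from -13.0 kcal/mol to -11.2 kcal/mol; this step is among those counted and lies inside that span. As to a further step of the class, its reaction energy at B3LYP-D3(BJ)/def2-SVP less 11.8 kcal/mol stands for the one at B3LYP-D3(BJ)/def2-TZVP, usually to within 1.2 kcal/mol, that span's farthest reach from its median; such a margin covers the move from one level to the other and says nothing of the error left at the second. Worked on this step, 1.5 kcal/mol less 11.8 kcal/mol makes -10.3 kcal/mol, where B3LYP-D3(BJ)/def2-TZVP gives -10.8 kcal/mol; the difference, 0.5 kcal/mol, is inside the margin; the rule aside, 12.3 kcal/mol separates the value at B3LYP-D3(BJ)/def2-SVP from the value at B3LYP-D3(BJ)/def2-TZVP.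

How often such an estimate holds was counted on some computed cases of the class; for further cases it may hold less often.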